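Groups on the reacting atoms, read straight off the drawing: `CC(=O)Oc1cc[c:2]([O:6]/[C:9](C(F)(F)F)=[N:1]/C)cc1>>CC(=O)Oc1cc[c:2]([N:1](C)[C:9](C(F)(F)F)=[O:6])cc1`. The step drawn here, read from left to right, is a Chapman rearrangement.

Left side. C9 carries a trifluoromethyl group, a double bond to N1 and a single bond to O6. Besides C9, N1 carries a methyl group and nothing else. O6 has two neighbours, C9 and C2, and links the carbon chain to the aryl part. C2 is a carbon of a benzene ring and bears no hydrogen. The ring has six carbons, four of which carry a hydrogen each. Directly across the ring from C2, the sixth ring position bears an oxygen with an acetyl group on it, an acetate ester. The molecule is neutral, and no atom carries a formal charge. That ester shares no bond with the reacting atoms and appears unchanged on the right side, as do the trifluoromethyl group and the methyl group.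

Four bonds change, all among C2, O6, C9 and N1. C2-N1 forms. C2-O6 breaks. O6-C9 rises to a double bond. C9-N1 drops to a single bond. So one bond forms, one breaks and two change their order. No atom is gained or lost: reactant and product are isomers.

New in the product: N1 now bears three carbons, namely C2, C9 and its methyl group, and C2 bears N1 in place of O6. C9 is now a carbonyl carbon with O6 as its oxygen, and it still holds the trifluoromethyl group, which makes the right side a tertiary amide. The product has two carbonyl groups, this one and the one of the ester.

In this class one molecule passes through the saddle point; level, geometries and harmonic frequencies: B3LYP-D3(BJ)/def2-SVP, gas phase; both barriers count from the reactant at its lowest located minimum. Added here is the change in zero-point energy, the energy that a molecule's vibrations keep even at absolute zero. A correction of -1.8 kcal/mol leads from 44.2 kcal/mol in electronic energy to 42.4 kcal/mol with zero-point energy. 127 reactions counted for the class: a median correction of -1.7 kcal/mol, four in five between -1.9 kcal/mol and -1.4 kcal/mol. For a further reaction of the class: its electronic barrier less 1.7 kcal/mol, margin 0.3 kcal/mol: enough in at least four of five counted reactions. 44.2 kcal/mol less 1.7 kcal/mol leaves 42.5 kcal/mol; computed: 42.4 kcal/mol; the gap, 0.1 kcal/mol, lies inside the margin.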